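Two groups sit right on reacting carbons in `C/[N+:5]([CH2-:6])=[CH:4]/C#N.CO[CH:2]=[CH2:7]>>CO[C@H:2]1[CH2:6][N:5](C)[C@@H:4](C#N)[CH2:7]1`: a cyano group on C4 and a methoxy group on C2. A methyl group sits on N5, the atom bonded to both C4 and C6. C6 is a plain methylene end with two hydrogens and a formal minus charge. N5 holds the formal plus charge and a double bond to C4, and C4 has one hydrogen beside its cyano group. So `[CH2-:6]/[N+:5](C)=[CH:4]\C#N` offers a chain of three atoms, C6, N5 and C4, with the two formal charges on C6 and N5. The other partner, `[CH2:7]=[CH:2]OC`, is methyl vinyl ether. The oxygen of its methoxy group is attached directly to C2, which has one hydrogen and a double bond to C7, a methylene end with no group on it.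

As drawn, from left to right, this step is a 1,3-dipolar cycloaddition of an azomethine ylide to an alkene.

The product is `CO[C@@H:2]1[CH2:7][C@H:4](C#N)[N:5](C)[CH2:6]1`, a pyrrolidine: a five-membered ring of one nitrogen and four carbons. Walking round it from the nitrogen gives N5, C4, C7, C2, C6 and back to N5. Two bonds form. C4-C7 joins the cyano-bearing carbon of the ylide to the methylene end of the ether. C6-C2 joins the methylene end of the ylide to the methoxy-bearing carbon of the ether. Each new bond thus pairs a carbon that carries a group with a carbon that carries none. C7-C2 drops to a single bond. No atom leaves, and everything in both partners ends up in the product. The formal charges on N5 and C6 are gone in the product as drawn, and N5 is a neutral amine nitrogen with three single bonds: to its methyl group, to C4 and to C6.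

The groups come through untouched. The cyano group stays on C4 with its triple bond intact, the methoxy group stays on C2, and the methyl group stays on N5. In the ring, C4 and C2 are not neighbours: C7 stands between them as a plain methylene, and C6, also a methylene, stands between C2 and N5. C2 and C4 are stereocentres in the product as drawn, each with one hydrogen. The transition state of this step has the exo shape.

Energies are electronic, at B3LYP-D3(BJ)/def2-SVP in the gas phase, counted from the complex of the two partners; how far a bond has come means the share made of its change in Wiberg bond order between the path's two ends. The barrier comes to 10.9 kcal/mol, the reaction energy to -39.1 kcal/mol. The saddle point has C4-C7 at 2.41 Å (bond order 0.29) and C6-C2 at 2.21 Å (bond order 0.37). 33%: so far, on the mean, the two forming bonds have come at the saddle point; over 258 steps of the class, computed alike, the median is 27%, and the middle eight tenths run from 20% to 30%: this step lies over the upper end of that span. Up to a reaction energy of -43.0 kcal/mol, their median, these steps make up the more downhill half, with saddle points at a median of 26%; the other half at 27%: within a point of each other: in this class the two halves do not part; this step is of the less downhill half. Three classes, computed alike and ordered by their median reaction energies, each with that median and, behind it, the median of how far the bonds have come at its saddle points: this step's class, 258 steps: -43.0 kcal/mol, 27%; a 1,3-dipolar cycloaddition of a sulfine (a thiocarbonyl oxide) to an alkene, 299 steps: -30.6 kcal/mol, 37%; a four-electron ring opening of a 1-azetine, 284 steps: -6.2 kcal/mol, 46%. A next step of this step's class has 7 points to allow for around the class's median: eight of ten or more of its steps keep within that. For steps of this kind the more reliable ωB97M-V/def2-TZVP puts the reaction energy about 9 kcal/mol lower than B3LYP-D3(BJ)/def2-SVP does, which would make it about -48 kcal/mol for this step. At ωB97M-V/def2-TZVP the median reaction energy for this step's class would be about -52 kcal/mol in place of -43.0 kcal/mol. At ωB97M-V/def2-TZVP the median reaction energy for the 1,3-dipolar cycloaddition of a sulfine to an alkene would be about -27 kcal/mol in place of -30.6 kcal/mol.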